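`O=[C:2]1[CH2:7][C@H:6](c2ccc(Br)cc2)[O:5]1>>O=[C:2]=[O:5].Brc1ccc([CH:6]=[CH2:7])cc1`

`N#Cc1cccc([C@@H:6]2[CH2:7][C:2](=O)[O:5]2)c1>>N#Cc1cccc([CH:6]=[CH2:7])c1.O=[C:2]=[O:5]`

Each of the two reactions drawn here, read from left to right, is a loss of carbon dioxide from a beta-lactone ([2+2] cycloreversion to an alkene).

The single change between the two structures is the group on C6: a phenyl ring with bromine para to C6 in the 4-bromophenyl member, and a phenyl ring with a cyano group meta to C6 in the 3-cyanophenyl member. Each reactant holds a four-membered ring of C2, C7, C6 and O5. C2 is the carbonyl carbon of the lactone and carries an exocyclic oxygen, C7 is a methylene carbon, and C6 bears one hydrogen and the aryl group and is a stereocentre as drawn. In both reactions the same two ring bonds break, C7-C2 and C6-O5, and no new bond forms between separate atoms. The two remaining ring bonds, C7-C6 and O5-C2, each rise to a double bond. The varied aryl group stands directly on C6, an atom of a breaking bond, while its bromine or cyano substituent lies further off, on the phenyl ring. The products are carbon dioxide, made up of C2, O5 and the exocyclic oxygen, and a styrene whose vinyl group consists of C6 and C7 and which keeps the aryl ring of its member.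

No structure is optimised anew for the other kind of energy: geometries and harmonic frequencies are those of B3LYP-D3(BJ)/def2-SVP; a gap is called only where it is larger than 1.0 kcal/mol; the barriers are told at B3LYP-D3(BJ)/def2-SVP, in the gas phase, all of them; the two barriers have one kind of zero: the reactant at its lowest located minimum; the free energies are for 298.15 K, each molecule taken as an ideal gas at 1 atm. The barriers in electronic energy are 32.0 kcal/mol for the 4-bromophenyl member and 34.2 kcal/mol for the 3-cyanophenyl member: the 4-bromophenyl member has the lower one, by 2.2 kcal/mol. In free energy the barrier is 29.1 kcal/mol for the 4-bromophenyl member and 31.4 kcal/mol for the 3-cyanophenyl member, a gap of 2.3 kcal/mol with the 4-bromophenyl member as the lower. Going from electronic energy to free energy, the barrier of the 4-bromophenyl member moves by -2.9 kcal/mol, that of the 3-cyanophenyl member by -2.8 kcal/mol; the gap, the 3-cyanophenyl member's barrier less the 4-bromophenyl member's, goes from +2.2 kcal/mol to +2.3 kcal/mol: a move of 0.1 kcal/mol. Over 196 counted pairs, made of 106 reactions of this class, a barrier's move has a median size of 3.1 kcal/mol, a gap's move one of 0.3 kcal/mol, and eight of ten gaps move by no more than 0.7 kcal/mol; the order that is called in electronic energy, in 151 pairs, stands in free energy in 142, is turned round in none and is too close to call in 9; this pair is among those counted. Turning to a further pair of the class, the gap in free energy is usually found within 0.7 kcal/mol of the gap in electronic energy; a single barrier is another matter: its median move, 3.1 kcal/mol, is at least twice the gap's, 0.3 kcal/mol; none of these numbers says how accurate the harmonic treatment is. This pair's gap moves by 0.1 kcal/mol, within the 0.7 kcal/mol that eight of ten keep; the order of the two holds, with the 4-bromophenyl member the lower in electronic energy as in free energy.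

How often such an estimate holds was counted on some computed cases of the class; for further cases it may hold less often.

On the same geometries the more reliable ωB97M-V/def2-TZVP gives electronic barriers of 39.2 kcal/mol for the 4-bromophenyl member and 40.9 kcal/mol for the 3-cyanophenyl member.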